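Look at this drawing with me: `C[N+:9](=[CH2:1])[N-:4]C(=O)C(F)(F)F.CS(=O)(=O)[C:7](C)=[CH2:8]>>CS(=O)(=O)[C@:7]1(C)[CH2:1][N:9](C)[N:4](C(=O)C(F)(F)F)[CH2:8]1`. The step drawn here, read from left to right, is a 1,3-dipolar cycloaddition of an azomethine imine to an alkene. Partner A is `[CH2:1]=[N+:9](C)[N-:4]C(=O)C(F)(F)F`, which bears C1, N4 and N9, and partner B is `[CH2:8]=[C:7](C)S(C)(=O)=O`, which bears C7 and C8.

What comes to mind on seeing these structures, with no calculation to hand? The forecaster reasoned that polarity would decide which new bond runs ahead. Before following that thought, read the drawing with care. In partner A, C1 is double-bonded to N9, which carries the formal positive charge and a methyl group. N4 is bonded to N9, carries the formal negative charge and bears the trifluoroacetyl group. In partner B, C7 bears a methyl group and the methylsulfonyl group, and it is double-bonded to the methylene carbon C8. What has to change? Two bonds form, C1-C7 and N4-C8. C1-N9 drops to a single bond, and C7-C8 drops to a single bond. The product carries a five-membered ring.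

Now back to the forecaster's line of thought. The forecaster reasoned that N4 would be the nucleophilic end of the dipole and C1 the electrophilic end. It reasoned that the methylsulfonyl group would make C8 the electrophilic carbon of the alkene. The matched pairing should then be N4 attacking C8, and the forecaster expected that bond to be advanced at the transition state. The forecaster assumed that C1-C7 would stay long, given a quaternary carbon in the making and what it mistook for a mismatched polarity; in fact this pairing is matched too, as the electrophilic C1 meets the less electrophilic carbon of the alkene. The forecaster concluded that one bond in progress and the other lagging would make the transition state central overall. The forecaster judged that the trifluoroacetyl group would deactivate the dipole and that building the quaternary centre would weigh on the barrier.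

So what do you find once the structure is optimised? Start with the new bond at N4. The optimised structure has N4-C8 measuring 2.10 Å at the transition state. The forecast of 2.05 Å for N4-C8 was 0.05 Å too short, which counts as a hit. The other contact to look at is C1-C7 measuring 2.28 Å. The forecast of 2.50 Å for C1-C7 was 0.22 Å too long. For scale, the path ends with N4-C8 measuring 1.47 Å at the product end of the path and C1-C7 measuring 1.57 Å.

How far have these bonds come? To answer that you need a convention: the charges are IAO charges and the bond orders are of Wiberg's kind, in the IAO basis, at B3LYP-D3(BJ)/def2-SVP. Here you meet N4-C8 with a bond order of 0.38 at the transition state and C1-C7 with a bond order of 0.32. The two bonds drawn double in the partners come next, C1-N9 with a bond order of 1.44 and C7-C8 with a bond order of 1.48. Put on a common scale, N4-C8 stands at 37% of its change in bond order, and C1-C7 stands at 33% of its change in bond order. On average the two forming bonds stand at 35% of their change in bond order. The blind forecast that the transition state would be central does not hold: the saddle point is early.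

And how do the two new bonds relate to each other? N4-C8 and C1-C7 are about equally far along at the transition state, with a synchronicity of 0.94 at the transition state. The path has a single stage, and along the path N4-C8 and C1-C7 change together.

Which pair of frontier orbitals stands closer in the separate partners? The gap from the HOMO of partner A to the LUMO of partner B at B3LYP-D3(BJ)/def2-SVP, 5.8 eV, is larger than the gap from the HOMO of partner B to the LUMO of partner A at B3LYP-D3(BJ)/def2-SVP, 5.4 eV.

Now to the energies, and here the level is ωB97M-V/def2-TZVP//B3LYP-D3(BJ)/def2-SVP in the gas phase and the energies are given in electronic energy, unless something else is named; a barrier is counted from the complex of the two partners. What does it cost to bring the partners into shape? The electronic distortion energy of partner A at B3LYP-D3(BJ)/def2-SVP in the gas phase, 14.0 kcal/mol, is larger than that of partner B, 10.3 kcal/mol. Against that stands an electronic interaction energy of -28.8 kcal/mol between the two distorted partners at the transition state at B3LYP-D3(BJ)/def2-SVP in the gas phase. And the far end of the path? The step closes with a -35.9 kcal/mol reaction energy in electronic energy between the minima at the two ends of the path at ωB97M-V/def2-TZVP//B3LYP-D3(BJ)/def2-SVP in the gas phase.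

How high is the climb? On the geometries optimised at B3LYP-D3(BJ)/def2-SVP, the saddle point's and those of the minima on both sides, the barrier in electronic energy above the complex of the two partners in the gas phase comes to 8.1 kcal/mol at B3LYP-D3(BJ)/def2-SVP, 8.7 kcal/mol at B3LYP-D3(BJ)/6-31G(d), 11.5 kcal/mol at B3LYP-D3(BJ)/def2-TZVP, 12.3 kcal/mol at ωB97X-D/6-311+G(d,p) and 11.9 kcal/mol at ωB97M-V/def2-TZVP. The blind forecast of 14.0 kcal/mol for the barrier in electronic energy above the complex of the two partners at ωB97M-V/def2-TZVP//B3LYP-D3(BJ)/def2-SVP in the gas phase was 2.1 kcal/mol too high.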